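In `CC[C:6](C)=[N+:5]=[N-:1].C[C:3]#[C:2]c1ccoc1>>CC[C@@:6]1(C)[N:5]=[N:1][C:2](c2ccoc2)=[C:3]1C`, two bonds have to be made, C6-C3 and N1-C2, and no pair of atoms bonded in the reactants comes apart. As drawn, from left to right, this step is a 1,3-dipolar cycloaddition of a diazo compound to an alkyne. The terminal nitrogen N1 takes up C2, the alkyne carbon that carries the furan ring, while C6, the diazo carbon with its methyl and ethyl groups, takes up C3, the alkyne carbon that carries a methyl group. The drawn product is a five-membered ring of C6, N5, N1, C2 and C3. As drawn, C6-N5 drops to a single bond and C3-C2 drops to a double bond. The formal charges on N5 and N1 are gone in the product, and the furan ring is drawn alike on both sides.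

At the saddle point the reacting atoms form a ring of five atoms. That saddle point and the minima on both sides were optimised at B3LYP-D3(BJ)/def2-SVP, and every other level taken up below is a single point on those geometries. Three questions are open. How high is the saddle point above the separated molecules? How much energy does the reaction as drawn release? How far do those two numbers differ from one level to the next?

For this discussion, energies are given in electronic energy at B3LYP-D3(BJ)/def2-SVP in the gas phase and a barrier is counted from the separated molecules, unless something else is named. The calculation arrives at an 11.2 kcal/mol barrier at B3LYP-D3(BJ)/def2-SVP in the gas phase, in electronic energy, above the separated molecules. The ring product comes with a reaction energy of -56.6 kcal/mol at B3LYP-D3(BJ)/def2-SVP in the gas phase, in electronic energy, between the separate, relaxed molecules of the two sides.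

One change at a time is the plainest way through the levels. The next level keeps the functional and changes the basis set alone. On the same geometries, it yields a 13.8 kcal/mol barrier at B3LYP-D3(BJ)/def2-TZVP//B3LYP-D3(BJ)/def2-SVP in the gas phase, in electronic energy, above the separated molecules. For the two ends of the step it yields a reaction energy of -51.4 kcal/mol at B3LYP-D3(BJ)/def2-TZVP//B3LYP-D3(BJ)/def2-SVP in the gas phase, in electronic energy, between the separate, relaxed molecules of the two sides. Going from B3LYP-D3(BJ)/def2-SVP to B3LYP-D3(BJ)/def2-TZVP//B3LYP-D3(BJ)/def2-SVP, in electronic energy in the gas phase, raises the barrier, counted from the separated molecules, by 2.6 kcal/mol.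

The two remaining levels share one basis set, and each brings a functional of its own, so functional and basis set both differ from those of the geometry's level. What do they give on the same geometries? The first of these levels yields a 13.8 kcal/mol barrier at M06-2X/6-311+G(d,p)//B3LYP-D3(BJ)/def2-SVP in the gas phase, in electronic energy, above the separated molecules. Its counterpart for the two ends of the step is a reaction energy of -58.2 kcal/mol at M06-2X/6-311+G(d,p)//B3LYP-D3(BJ)/def2-SVP in the gas phase, in electronic energy, between the separate, relaxed molecules of the two sides. Going from B3LYP-D3(BJ)/def2-SVP to M06-2X/6-311+G(d,p)//B3LYP-D3(BJ)/def2-SVP, in electronic energy in the gas phase, raises the barrier, counted from the separated molecules, by 2.6 kcal/mol.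

The last level stands on that same basis set. On the same geometries, it yields a 14.4 kcal/mol barrier at ωB97X-D/6-311+G(d,p)//B3LYP-D3(BJ)/def2-SVP in the gas phase, in electronic energy, above the separated molecules. For the two ends of the step it yields a reaction energy of -61.0 kcal/mol at ωB97X-D/6-311+G(d,p)//B3LYP-D3(BJ)/def2-SVP in the gas phase, in electronic energy, between the separate, relaxed molecules of the two sides. Going from B3LYP-D3(BJ)/def2-SVP to ωB97X-D/6-311+G(d,p)//B3LYP-D3(BJ)/def2-SVP, in electronic energy in the gas phase, raises the barrier, counted from the separated molecules, by 3.2 kcal/mol.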